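In `C/[N:8]=[N+:7](\C)[N-:1]C(=O)C(F)(F)F`, N1 bears the trifluoroacetyl group and a formal negative charge, N7 bears a methyl group and a formal positive charge, and N8 bears a methyl group. In `c1ccc([C:2]#[CH:4])nc1`, C2 bears the pyridine ring and C4 bears a hydrogen. Written as one line, the step is `C/[N:8]=[N+:7](\C)[N-:1]C(=O)C(F)(F)F.c1ccc([C:2]#[CH:4])nc1>>C[N:8]1[N:7](C)[N:1](C(=O)C(F)(F)F)[C:2](c2ccccn2)=[CH:4]1`. Two bonds form, N8-C4 and N1-C2, and they close a ring of five atoms. C4-C2 is drawn double in the product, and N8-N7 and N7-N1 are drawn single. The step drawn here, read from left to right, is a 1,3-dipolar cycloaddition of an azimine to an alkyne.

The forecaster reasoned that the negative charge on N1 would make this dipole more reactive toward an electron-poor alkyne than a neutral azide would be. It thought that the trifluoroacetyl group would temper that reactivity. It expected the pyridine ring to lower the acceptor orbital of the alkyne. The forecaster concluded that the barrier should lie below those of azide-alkyne cycloadditions, but it judged that the barrier would stay above those of the most nucleophilic carbon-centred dipoles. For the energy of the whole step, the forecaster reasoned that two new bonds would be paid for with one alkyne pi bond and the delocalization of the dipole. It expected three substituted nitrogens in a row to cost lone-pair repulsion and conjugation of the acyl group. The forecaster concluded that the step should be clearly downhill, but it judged that the drop would stay short of that for forming a triazole.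

Unless something else is named, an energy here is an electronic energy at ωB97M-V/def2-TZVP on geometries from B3LYP-D3(BJ)/def2-SVP in the gas phase, and a barrier is counted from the separated molecules. The calculation gives a barrier of 10.7 kcal/mol in electronic energy above the separated molecules at ωB97M-V/def2-TZVP//B3LYP-D3(BJ)/def2-SVP in the gas phase. The blind forecast of 18.0 kcal/mol for the barrier in electronic energy above the separated molecules at ωB97M-V/def2-TZVP//B3LYP-D3(BJ)/def2-SVP in the gas phase came out 7.3 kcal/mol too high.

A second starting point is the complex that the partners form. The same saddle point then shows a barrier of 17.9 kcal/mol in electronic energy above the complex of the two partners at ωB97M-V/def2-TZVP//B3LYP-D3(BJ)/def2-SVP in the gas phase. Counted from the complex of the two partners the barrier in electronic energy at B3LYP-D3(BJ)/def2-SVP in the gas phase is 10.6 kcal/mol higher than counted from the separated molecules. The depth of the complex is no sharp number here: in a double-zeta basis close partners borrow each other's basis functions, and that lowers both the complex and the transition state by a few kcal/mol against the separated molecules.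

The next question is the level of theory, with the geometries left untouched. Side by side, with the saddle point and the minima on both sides kept as optimised at B3LYP-D3(BJ)/def2-SVP, the barrier in electronic energy above the separated molecules in the gas phase comes to 3.9 kcal/mol at B3LYP-D3(BJ)/def2-SVP, 9.7 kcal/mol at M06-2X/6-311+G(d,p), 10.7 kcal/mol at ωB97X-D/6-311+G(d,p), 7.3 kcal/mol at ωB97X-D/def2-SVP and 10.7 kcal/mol at ωB97M-V/def2-TZVP. Set against B3LYP-D3(BJ)/def2-SVP, M06-2X/6-311+G(d,p)//B3LYP-D3(BJ)/def2-SVP raises the barrier, counted from the separated molecules, by 5.9 kcal/mol, both in electronic energy in the gas phase. Likewise, set against B3LYP-D3(BJ)/def2-SVP, ωB97X-D/6-311+G(d,p)//B3LYP-D3(BJ)/def2-SVP raises the barrier, counted from the separated molecules, by 6.8 kcal/mol, both in electronic energy in the gas phase. The smaller basis gives a shift of its own: set against B3LYP-D3(BJ)/def2-SVP, ωB97X-D/def2-SVP//B3LYP-D3(BJ)/def2-SVP raises the barrier, counted from the separated molecules, by 3.4 kcal/mol, both in electronic energy in the gas phase.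

Two continuum models for each of two solvents come last. For the first solvent, going from the gas phase to a conductor-like polarizable continuum model of acetonitrile at B3LYP-D3(BJ)/def2-SVP, in electronic energy, raises the barrier, counted from the separated molecules, by 6.3 kcal/mol. With the other model, going from the gas phase to the SMD (solvation model based on density) continuum model of acetonitrile at B3LYP-D3(BJ)/def2-SVP, in electronic energy, raises the barrier, counted from the separated molecules, by 5.2 kcal/mol. For the second solvent, going from the gas phase to a conductor-like polarizable continuum model of toluene at B3LYP-D3(BJ)/def2-SVP, in electronic energy, raises the barrier, counted from the separated molecules, by 3.5 kcal/mol. Its other model completes the set: going from the gas phase to the SMD (solvation model based on density) continuum model of toluene at B3LYP-D3(BJ)/def2-SVP, in electronic energy, raises the barrier, counted from the separated molecules, by 1.7 kcal/mol.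

The step leads to the ring. The step has a -57.3 kcal/mol reaction energy in electronic energy between the minima at the two ends of the path at ωB97M-V/def2-TZVP//B3LYP-D3(BJ)/def2-SVP in the gas phase. The path has a -57.8 kcal/mol reaction energy in electronic energy between the minima at the two ends of the path at B3LYP-D3(BJ)/def2-SVP in the gas phase. The molecules show a -64.6 kcal/mol reaction energy in electronic energy between the separate, relaxed molecules of the two sides at ωB97M-V/def2-TZVP//B3LYP-D3(BJ)/def2-SVP in the gas phase. The blind forecast of -40.0 kcal/mol for the reaction energy in electronic energy between the separate, relaxed molecules of the two sides at ωB97M-V/def2-TZVP//B3LYP-D3(BJ)/def2-SVP in the gas phase came out 24.6 kcal/mol too high.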